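`Cl[C:4](COC/[CH:9]=[CH:7]/[CH:8]=[CH2:1])=[CH2:3]`

Two bonds to make, C1-C3 and C4-C9, and none to break outright: `Cl[C:4](COC/[CH:9]=[CH:7]/[CH:8]=[CH2:1])=[CH2:3]>>Cl[C@@:4]12COC[C@H:9]1[CH:7]=[CH:8][CH2:1][CH2:3]2`.

The step drawn here, read from left to right, is an intramolecular Diels-Alder reaction.

Left side, `[CH2:1]=[CH:8]/[CH:7]=[CH:9]/COC[C:4](=[CH2:3])Cl`: one open chain, with no ring anywhere. Its diene is the four-carbon run C1, C8, C7, C9, with double bonds at C1-C8 and C7-C9. C1 is a methylene end, and C9 carries one hydrogen plus the tether. The partner double bond is C3-C4: C3 is a second methylene end, and C4 holds the chlorine. The tether from C4 to C9 is a methylene, an ether oxygen and another methylene, three atoms in all.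

Right side, `Cl[C@:4]12[CH2:3][CH2:1][CH:8]=[CH:7][C@@H:9]1COC2`: a bicycle, with a six-membered carbon ring fused to a five-membered ring that contains the oxygen. C1-C3 is the new bond between the two methylene ends. C4-C9 is the new bond shared by both rings. C1-C8 drops to a single bond, C7-C9 drops to a single bond, and C3-C4 drops to a single bond. C8-C7 rises to a double bond, the one double bond in the product. In the product as drawn, C4 is a stereocentre bearing chlorine and C9 is a stereocentre bearing hydrogen.

Each reaction energy is the difference between the reactant and the product, each at its lowest located minimum: what the product side has, less what the reactant side has; the class is one in which one molecule becomes another; everything here is at B3LYP-D3(BJ)/def2-SVP in the gas phase, the geometries and harmonic frequencies too. This step's reaction energy is -33.2 kcal/mol in electronic energy and -29.4 kcal/mol with zero-point energy: a correction of +3.8 kcal/mol. With the count of molecules unchanged no vibration is won from free motion or lost to it; each vibration holds zero-point energy even at absolute zero, and the correction comes from how stiff the vibrations are on either side. Class aside, over 14,077 computed steps in which one molecule becomes another, none larger than 26 non-hydrogen atoms, the corrections centre on a median of 0.0 kcal/mol, with four in five between -0.9 kcal/mol and +1.8 kcal/mol; for any such step of a class not counted here the electronic reaction energy stands as the estimate; margin 1.8 kcal/mol. +4.1 kcal/mol is the median correction of 360 counted steps of this one class; four in five of them lie from +3.6 kcal/mol to +4.6 kcal/mol; this step's own correction lies inside that range. The finer rule puts the reaction energy with zero-point energy of a further step of the class at its electronic reaction energy plus 4.1 kcal/mol, margin 0.5 kcal/mol, as far as that range reaches from the median; the margins told here describe the correction's spread, not the reaction energy's accuracy. On this step the coarser rule adds nothing: -33.2 kcal/mol against -29.4 kcal/mol computed, 3.8 kcal/mol apart, outside the coarser rule's margin of 1.8 kcal/mol. Worked with the class's median, -33.2 kcal/mol plus 4.1 kcal/mol comes to -29.1 kcal/mol, 0.3 kcal/mol from the computed -29.4 kcal/mol, inside the class's margin of 0.5 kcal/mol; here the class's rule comes nearer.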